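`C[C:1]1(C)[S:3][CH:7]=[CH:6][CH:5]=[C:9]1C1CCC1`

Two methyl groups sit on C1 and a cyclobutyl group sits on its ring neighbour C9 in `C[C:1]1(C)[S:3][CH:7]=[CH:6][CH:5]=[C:9]1C1CCC1>>C[C:1](C)=[C:9](C1CCC1)/[CH:5]=[CH:6]\[CH:7]=[S:3]`. As drawn, from left to right, this step is a six-electron ring opening of a 2H-thiopyran, in which the bond from sulfur to the saturated ring carbon breaks, to an open-chain thiocarbonyl compound with a cis middle double bond. The ring of the reactant has six atoms: S3, C1, C9, C5, C6 and C7. C1 is the saturated ring carbon, bound to S3, C9 and the two methyl groups. S3 has no substituent and is bound to C1 and C7. C9 bears no hydrogen, while C5, C6 and C7 bear one hydrogen each. The two ring double bonds are drawn at C9-C5 and C6-C7. S3-C1 breaks, and that opens the ring. C1-C9 rises to a double bond. C9-C5 drops to a single bond. C5-C6 rises to a double bond. C6-C7 drops to a single bond. S3-C7 rises to a double bond. In the product, S3 is a thiocarbonyl sulfur at one end of the chain, bound to C7 alone, and C1 is a doubly bonded carbon at the other end, bearing its two methyl groups. Geometries from B3LYP-D3(BJ)/def2-SVP; on them electronic energies in the gas phase, barriers from the reactant at its lowest located minimum. At B3LYP-D3(BJ)/def2-SVP this step's barrier is 24.9 kcal/mol, at ωB97M-V/def2-TZVP 33.3 kcal/mol: a move by +8.4 kcal/mol. The median move among 290 steps of its class computed alike is +8.0 kcal/mol; eight of ten of those steps lie between +7.2 kcal/mol and +8.5 kcal/mol: this step lies inside that span. Take the barrier at B3LYP-D3(BJ)/def2-SVP of a next step computed alike and add the median of its class; the barrier at ωB97M-V/def2-TZVP should lie within 0.8 kcal/mol of that: the sum lay that near in eight of ten or more of the steps counted. This step's own two misses: 8.4 kcal/mol with nothing added, 0.4 kcal/mol with the median added (32.9 kcal/mol against 33.3 kcal/mol); the second is within the allowance. This step is one of the 290 steps counted.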